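`C[C:2](C)=[O+:5][O-:4].Brc1ccc(C[SH:1])cc1`

Notes to self on this step. On the left, C2 of `C[C:2](C)=[O+:5][O-:4]` carries two methyl groups and a double bond to O5; O5 bears the formal plus charge, and O4, the terminal oxygen bonded to it, bears the formal minus charge. The partner, `Brc1ccc(C[SH:1])cc1`, is a thiol: S1 holds H1 and a methylene group, and that methylene sits on a benzene ring with a bromine para to it. The right side is one molecule, `C[C:2](C)([O:5][OH:4])[S:1]Cc1ccc(Br)cc1`. As drawn, from left to right, this step is an addition of the S-H bond of a single thiol molecule across a carbonyl oxide, computed in the gas phase.

Two molecules on the left, one on the right. Two bonds are new on the product side: C2-S1 forms and O4-H1 forms. One bond is gone: S1-H1 breaks, and H1 passes from S1 to O4. C2-O5 drops to a single bond, and the drawing of the product has no formal charges on O4 or O5. C2 now bears two methyl groups, O5 and S1, and it has no hydrogen on either side. The two oxygens now make a hydroperoxy group, attached to C2 through O5 and ending in the former H1 on O4. S1 is a thioether sulfur between C2 and the methylene carbon of the bromobenzyl group.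

The energies are electronic, in the gas phase; the two levels differ in how the energy is computed, not in the structures: the geometries are those of B3LYP-D3(BJ)/def2-SVP; reaction energies are differences between the separate, relaxed molecules of the two sides. At B3LYP-D3(BJ)/def2-SVP this step's reaction energy is -42.0 kcal/mol; at B3LYP-D3(BJ)/def2-TZVP it is -36.6 kcal/mol; that is a shift of +5.4 kcal/mol. For this class (92 counted steps), shifts run from +5.2 kcal/mol to +7.4 kcal/mol in eight cases of ten, with a median of +6.0 kcal/mol; this step, one of those counted, lies inside that span. On a further step of the class, add 6.0 kcal/mol to the value at B3LYP-D3(BJ)/def2-SVP, and the result estimates that step's reaction energy at B3LYP-D3(BJ)/def2-TZVP, usually to within 1.4 kcal/mol, as far as that span reaches from the median; what the margin covers is the shift's spread among the counted steps, not the error of either level. Worked on this step, -42.0 kcal/mol plus 6.0 kcal/mol makes -36.0 kcal/mol, where B3LYP-D3(BJ)/def2-TZVP gives -36.6 kcal/mol; the difference, 0.6 kcal/mol, is inside the margin; if the 6.0 kcal/mol is left out, the gap comes to 5.4 kcal/mol.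

How often such an estimate holds was counted on some computed cases of the class; for further cases it may hold less often.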